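Question: follow the cycloaddition `C1CC1[C:9]#[N+:6][O-:4].O=C[C:1](Cl)=[CH2:2]>>O=C[C@@:1]1(Cl)[O:4][N:6]=[C:9](C2CC2)[CH2:2]1` along its computed path, and say where the transition state lies, in what order the two new bonds change and how high the barrier is.

Start from the drawn structures. In `C1CC1[C:9]#[N+:6][O-:4]` the carbon C9 carries a cyclopropyl ring and is triply bonded to N6, which bears the formal positive charge; O4, bonded to N6, bears the formal negative charge. In `O=C[C:1](Cl)=[CH2:2]` the alkene carbon C1 holds a chlorine atom and the aldehyde group, while C2 is an unsubstituted methylene end. The product `O=C[C@@:1]1(Cl)[O:4][N:6]=[C:9](C2CC2)[CH2:2]1` contains a new ring made of C1, O4, N6, C9 and C2. C1 has become a stereocentre that keeps the chlorine and the aldehyde group and is now also attached to O4.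

Two bonds form: C9-C2 forms between the carbon of one partner and the methylene end of the alkene, and O4-C1 forms between the oxygen and the substituted alkene carbon. The drawing also shows that C9-N6 drops to a double bond and that C2-C1 drops to a single bond. At the transition state the reacting atoms form a ring of five atoms, and the aldehyde carbonyl group is s-cis to the reacting C2-C1 double bond.

Three questions are open. Where on the path does the energy reach its top? How far have the two new bonds come there? Do they change together or one after the other?

Two conventions are needed for the walk along the path. For the bonds, bond orders are Wiberg bond orders in the IAO basis and charges are IAO charges. For the energies, what follows is electronic energy at B3LYP-D3(BJ)/def2-SVP in the gas phase wherever nothing else is named, with each barrier counted from the complex of the two partners.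

Look at the top of the profile, and there at the two contacts that close the ring, the one at the methylene end and the one at the chlorine-bearing carbon: at 27% of the stretch of the path in which the bonds change the electronic energy at B3LYP-D3(BJ)/def2-SVP in the gas phase is 13.0 kcal/mol above the complex of the two partners, with C9-C2 at 2.11 Å (bond order 0.34), O4-C1 at 2.47 Å (0.15). This point is the saddle point itself, and the calculation finds a barrier of 13.0 kcal/mol in electronic energy above the complex of the two partners at B3LYP-D3(BJ)/def2-SVP in the gas phase. A single-point energy on the same geometry yields a barrier of 16.2 kcal/mol in electronic energy above the complex of the two partners at ωB97M-V/def2-TZVP//B3LYP-D3(BJ)/def2-SVP in the gas phase.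

Beyond the top, the thing to watch is again the pair of closing contacts, now on the product side of the path. How does the carbon-oxygen contact stand there beside the carbon-carbon one? In the computed path, at 74% of the stretch of the path in which the bonds change the electronic energy at B3LYP-D3(BJ)/def2-SVP in the gas phase is 11.9 kcal/mol below the complex of the two partners, with C9-C2 at 1.55 Å (bond order 0.93), O4-C1 at 1.92 Å (0.59).

That leaves the question of sequence, which the bond orders along the whole path settle: along the path C9-C2 changes before O4-C1.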